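`CCC(=O)/[CH:6]=[CH:7]\[O:4][CH2:2]/[CH:8]=[CH:5]/C>>CCC(=O)[C@H:6]([C@@H:5](C)[CH:8]=[CH2:2])[CH:7]=[O:4]`

`C/[CH:5]=[CH:8]/[CH2:2][O:4]/[CH:7]=[CH:6]\C1CC1>>C[C@H:5]([CH:8]=[CH2:2])[C@H:6](C1CC1)[CH:7]=[O:4]`

Each of the two reactions drawn here, read from left to right, is a Claisen-type [3,3]-sigmatropic rearrangement of an allyl vinyl or allyl aryl ether, sulfide or amine.

What stays the same in both reactions is the chain of six reacting atoms, C5, C8, C2, O4, C7 and C6, with a methyl group on C5. Each reactant is an ether: O4 links the vinyl carbon C7 to the methylene carbon C2. C7 is double-bonded to C6, and C2 carries C8, which is double-bonded to C5. In both the propanoyl member and the cyclopropyl member, the new bond C6-C5 forms and O4-C2 breaks. In the same step, C7-O4 and C2-C8 each rise to a double bond, while C6-C7 and C8-C5 each drop to a single bond. One group is changed, and it stands on C6, an atom that gains a bond. The propanoyl member carries there a ketone carbonyl bearing an ethyl group, and the cyclopropyl member a three-membered carbon ring joined through one of its carbons. Each product is an open-chain aldehyde with C7 as its carbonyl carbon and O4 as its oxygen. In each, C6 bears the changed group and is bonded to C5, and C5 bears the methyl group and a vinyl group made up of C8 and C2.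

The energies in both media rest on the geometries optimised in the gas phase; the zero of both barriers is the reactant at its lowest located minimum; at 1.0 kcal/mol or less a gap counts as too close to call; the barriers are given in electronic energy, all of them at B3LYP-D3(BJ)/def2-SVP.

The propanoyl member's barrier stands at 27.7 kcal/mol and the cyclopropyl member's at 29.0 kcal/mol in the gas phase; between the two lies a gap of 1.3 kcal/mol, the propanoyl member being the lower.

The propanoyl member comes to a barrier of 27.2 kcal/mol in a conductor-like polarizable continuum model of acetonitrile, the cyclopropyl member to one of 27.2 kcal/mol, alike to the tenth and so too close to call.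

The propanoyl member's barrier moves by -0.5 kcal/mol from the gas phase to the conductor-like model of acetonitrile, the cyclopropyl member's by -1.8 kcal/mol; with its sign, as the cyclopropyl member's barrier less the propanoyl member's, the gap reads +1.3 kcal/mol and then 0.0 kcal/mol: a move of 1.3 kcal/mol.

Among 1,479 counted pairs that 1,517 reactions of the class form, the median size of a barrier's move is 1.3 kcal/mol, that of a gap's move 0.4 kcal/mol; 1.0 kcal/mol or less is the move of eight gaps in ten; where the gap is called in the gas phase, in 855 pairs, the order holds in the conductor-like model of acetonitrile in 730, turns in 1 and is too close to call in 124; the count takes in this pair too.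

For a further pair of this class, the gap in the conductor-like model of acetonitrile is estimated as the gap in the gas phase, plus or minus 1.0 kcal/mol in eight cases of ten; a single barrier is another matter: its median move, 1.3 kcal/mol, is at least twice the gap's, 0.4 kcal/mol; none of these numbers says how accurate the continuum model is.

Worked on this pair: a move of 1.3 kcal/mol, beyond the allowance of 1.0 kcal/mol; the propanoyl member has the lower barrier in the gas phase; in the conductor-like model of acetonitrile the two are too close to call.

How often such an estimate holds was counted on some computed cases of the class; for further cases it may hold less often.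

The members are compared by their boat transition states, and the chair ones are left out.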